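Start with the structures: `Clc1ccc(C[C:2]#[CH:8])cc1.C[BH:1]C>>C[B:1](C)[C:2](Cc1ccc(Cl)cc1)=[CH2:8]`. C2 carries a methylene group, and that methylene joins a benzene ring with a chlorine para to it. C8 is the terminal carbon and bears one hydrogen of its own. B1 bears two methyl groups and H1. As drawn, from left to right, this step is a hydroboration of an alkyne by a free monomeric borane, boron and hydrogen adding to one side over four centres. As drawn, C2-B1 and C8-H1 form and B1-H1 breaks, while C2-C8 is triple on the left and double on the right.

What has to be known to speak of the barrier of this step? Which kind of energy is meant? From which starting point is it counted? And where does the step end?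

A number needs its convention stated: unless something else is named, barriers are counted from the separated molecules and given in electronic energy, in the gas phase, at ωB97M-V/def2-TZVP//B3LYP-D3(BJ)/def2-SVP. For the bare electronic energy, the calculation finds a 2.1 kcal/mol barrier in electronic energy above the separated molecules at ωB97M-V/def2-TZVP//B3LYP-D3(BJ)/def2-SVP in the gas phase.

Is that number the whole account of the saddle point? The vibrations have a zero-point energy, and with it the count becomes a 4.0 kcal/mol barrier in electronic energy with zero-point energy above the separated molecules at ωB97M-V/def2-TZVP//B3LYP-D3(BJ)/def2-SVP in the gas phase. What of the thermal terms? The enthalpy count gives a 3.2 kcal/mol barrier in enthalpy above the separated molecules at ωB97M-V/def2-TZVP//B3LYP-D3(BJ)/def2-SVP in the gas phase. The free energy brings a 15.3 kcal/mol barrier in free energy (harmonic, 1 atm) above the separated molecules at ωB97M-V/def2-TZVP//B3LYP-D3(BJ)/def2-SVP in the gas phase.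

What happens when the soft vibrations are handled differently? In the treatment of low modes after Grimme, the entropy of each vibration lies between that of a harmonic oscillator and that of a free rotor, a softer vibration standing closer to the rotor, while zero-point energy and enthalpy stay harmonic. With that treatment, the saddle point carries a 16.5 kcal/mol barrier in free energy (low modes after Grimme, 1 atm) above the separated molecules at ωB97M-V/def2-TZVP//B3LYP-D3(BJ)/def2-SVP in the gas phase.

And the standard state? Changing it brings a 13.5 kcal/mol barrier in free energy (harmonic, 1 M) above the separated molecules at ωB97M-V/def2-TZVP//B3LYP-D3(BJ)/def2-SVP in the gas phase. Beside that stands a 14.6 kcal/mol barrier in free energy (low modes after Grimme, 1 M) above the separated molecules at ωB97M-V/def2-TZVP//B3LYP-D3(BJ)/def2-SVP in the gas phase.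

Now the zero of the count. From the complex, the electronic count is a 5.8 kcal/mol barrier in electronic energy above the complex of the two partners at ωB97M-V/def2-TZVP//B3LYP-D3(BJ)/def2-SVP in the gas phase. The free energy on that count is a 7.9 kcal/mol barrier in free energy (low modes after Grimme, 1 atm) above the complex of the two partners at ωB97M-V/def2-TZVP//B3LYP-D3(BJ)/def2-SVP in the gas phase.

How far apart do the two zeros lie? Counted from the complex of the two partners the barrier in electronic energy at B3LYP-D3(BJ)/def2-SVP in the gas phase is 4.5 kcal/mol higher than counted from the separated molecules. The depth of the complex is no sharp number here: in a double-zeta basis close partners borrow each other's basis functions, and that lowers both the complex and the transition state by a few kcal/mol against the separated molecules.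

Where does the step lead? The step has a reaction energy that comes to -45.6 kcal/mol in electronic energy between the minima at the two ends of the path at ωB97M-V/def2-TZVP//B3LYP-D3(BJ)/def2-SVP in the gas phase. The path shows a reaction energy that comes to -48.0 kcal/mol in electronic energy between the minima at the two ends of the path at B3LYP-D3(BJ)/def2-SVP in the gas phase.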